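The forecaster saw the structures, the bonds that change, the level and the medium. It saw no number from the calculation: no energy, no length, no bond order.

Drawn from left to right, the reaction is `Clc1cccc([C:9]2=[C:3](Cl)[C@@H:6]3CC[C@H:4]2[C:1]3=[O:2])c1>>[O+:2]#[C-:1].Clc1cccc([C:9]2=[CH:4]CC[CH:6]=[C:3]2Cl)c1`.

As drawn, from left to right, this step is a cheletropic loss of carbon monoxide from a cyclic ketone to a diene.

What do the structures show? In the reactant the carbonyl carbon C1 is a one-atom bridge between the bridgeheads C4 and C6. One two-carbon bridge holds the double bond between C9 and C3, and the other holds two methylene carbons. C9 bears the chlorophenyl group and C3 bears a chlorine. The bonds C6-C1 and C4-C1 break, so C1 leaves with O2. C6-C3 and C9-C4 each rise to a double bond, C3-C9 drops to a single bond, and C1-O2 rises to a triple bond. On the right of the arrow stand carbon monoxide and a six-membered ring with two double bonds.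

What could the structures say about the barrier? The forecaster reasoned that this loss of carbon monoxide was orbitally allowed as a cyclic process. It expected the release of the bicyclic framework to push the step forward. The new diene and the very stable small molecule should push the same way. Entropy should help as well. The forecaster concluded that the free-energy barrier should stay well below what a simple carbon-carbon cleavage would need.

How should the two breaking bonds differ? The forecaster pictured partial radical character at the bridgeheads as both bonds lengthen. That character would be relayed through the double bond between C9 and C3. The forecaster reasoned that stretching C6-C1 further would let the character at C6 spread onto C9, where the aryl ring could take it up. Stretching C4-C1 further would send it onto C3, where chlorine should stabilise it less well. The forecaster concluded that C6-C1 should be the longer of the two at the transition state. Both bonds should be clearly stretched at that point.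

Where on the path should the saddle point lie? The forecaster expected both bonds to be well on their way, with the carbon monoxide not yet free. It judged that the transition state should be central.

Now the calculation. The level is M06-2X/def2-TZVP//B3LYP-D3(BJ)/def2-SVP in the gas phase and the energies are given in free energy (low modes after Grimme, 1 atm), unless something else is named; a barrier is counted from the minimum at the reactant end of the path.

What is the balance of the step? It comes out as a -0.5 kcal/mol reaction energy in free energy (low modes after Grimme, 1 atm) between the minima at the two ends of the path at M06-2X/def2-TZVP//B3LYP-D3(BJ)/def2-SVP in the gas phase.

How high is the climb to the saddle point? The barrier in free energy (low modes after Grimme, 1 atm) above the minimum at the reactant end of the path in the gas phase, always with the saddle point and the minima on both sides as optimised at B3LYP-D3(BJ)/def2-SVP, comes to 32.6 kcal/mol at B3LYP-D3(BJ)/def2-SVP, 30.9 kcal/mol at B3LYP-D3(BJ)/6-31G(d), 29.5 kcal/mol at B3LYP-D3(BJ)/def2-TZVP, 37.2 kcal/mol at ωB97X-D/6-311+G(d,p) and 32.5 kcal/mol at M06-2X/def2-TZVP. The blind forecast of 28.0 kcal/mol for the barrier in free energy (low modes after Grimme, 1 atm) above the minimum at the reactant end of the path at M06-2X/def2-TZVP//B3LYP-D3(BJ)/def2-SVP in the gas phase came out 4.5 kcal/mol too low.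

What happens to the bond between C6 and the leaving carbon? The optimised structures have C6-C1 at 1.55 Å at the reactant end of the path and C6-C1 at 2.16 Å at the transition state. The forecast of 2.25 Å for C6-C1 came out 0.09 Å too long, which counts as a hit.

The other bridgehead bond comes next. The calculation has C4-C1 at 1.54 Å at the reactant end of the path and C4-C1 at 2.05 Å at the transition state. The forecast of 2.05 Å for C4-C1 came out exactly right, which counts as a hit. C4-C1 at the transition state, 2.05 Å, is shorter than C6-C1, 2.16 Å.

What do the electrons do at the saddle point? The charges are IAO charges and the bond orders are of Wiberg's kind, in the IAO basis, at B3LYP-D3(BJ)/def2-SVP. The two breaking bonds show a bond order of 0.36 for C6-C1 at the transition state and a bond order of 0.42 for C4-C1. The ring bonds around them show a bond order of 1.39 for C6-C3, a bond order of 1.33 for C9-C4 and a bond order of 1.33 for C3-C9. The departing carbonyl unit has a bond order of 2.23 for C1-O2.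

And the leaving carbon itself? The computed charges are a charge of 0.40 e on C1 at the reactant end of the path and a charge of 0.19 e on C1 at the transition state.

How much of the change has happened at the saddle point? Along the path the bonds change in one stage. C6-C1 stands at 60% of its change in bond order at the transition state, and C4-C1 stands at 54% of its change in bond order. On average the two breaking bonds stand at 57% of their change in bond order. The computed path has a synchronicity of 0.95 at the transition state. The blind forecast that the transition state would be central holds: this is a central transition state.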